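The labels of `CCC[C:6](=[O:8])[C:1]1=[C:3]([CH3:7])CCC1>>CCC/[C:6]([OH:8])=[C:1]1\CCC[C:3]1=[CH2:7]` name the bonds that have to be made and broken: H7-O8 forms and H7-C7 breaks. C7 is the methyl carbon on C3, C3 is double-bonded to C1, C1 carries the carbonyl carbon C6, and C6 bears O8. Across the drawing, C7-C3 rises to a double bond and C1-C6 rises to a double bond, while C3-C1 drops to a single bond and C6-O8 drops to a single bond.

As drawn, from left to right, this step is a [1,5] sigmatropic shift of hydrogen from a methyl group, cis to the carbonyl group, to the oxygen of an enone or enal, giving a dienol. The saddle point and the minima on both sides were optimised at B3LYP-D3(BJ)/def2-SVP in the gas phase. Every other level below is a single point on those geometries. Three questions are open. How high is the saddle point above the reactant? What does the reaction energy come to? How far do these numbers differ from level to level?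

The first two questions belong to the level of the optimisation. Unless something else is named, an energy here is an electronic energy at B3LYP-D3(BJ)/def2-SVP in the gas phase and a barrier is counted from the reactant at its lowest located minimum. For the hydrogen's passage from C7 to O8, the calculation finds a barrier of 30.5 kcal/mol at B3LYP-D3(BJ)/def2-SVP in the gas phase, in electronic energy, above the reactant at its lowest located minimum. The step as a whole comes with a 14.2 kcal/mol reaction energy at B3LYP-D3(BJ)/def2-SVP in the gas phase, in electronic energy, between the reactant and the product, each at its lowest located minimum.

What does B3LYP/def2-SVP give on these geometries? Its single points on those geometries yield a barrier of 30.9 kcal/mol at B3LYP/def2-SVP//B3LYP-D3(BJ)/def2-SVP in the gas phase, in electronic energy, above the reactant at its lowest located minimum. For the whole step, the computed value is a 14.5 kcal/mol reaction energy at B3LYP/def2-SVP//B3LYP-D3(BJ)/def2-SVP in the gas phase, in electronic energy, between the reactant and the product, each at its lowest located minimum. Set against B3LYP-D3(BJ)/def2-SVP, B3LYP/def2-SVP//B3LYP-D3(BJ)/def2-SVP moves the barrier, counted from the reactant at its lowest located minimum, by 0.4 kcal/mol: the two values count as about the same; both barriers are in electronic energy in the gas phase.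

And PBE0-D3(BJ)/def2-SVP, which shares its basis set with the two levels so far? The saddle point now stands at a barrier of 29.0 kcal/mol at PBE0-D3(BJ)/def2-SVP//B3LYP-D3(BJ)/def2-SVP in the gas phase, in electronic energy, above the reactant at its lowest located minimum. From reactant to product, the calculation has a 14.1 kcal/mol reaction energy at PBE0-D3(BJ)/def2-SVP//B3LYP-D3(BJ)/def2-SVP in the gas phase, in electronic energy, between the reactant and the product, each at its lowest located minimum. Set against B3LYP-D3(BJ)/def2-SVP, PBE0-D3(BJ)/def2-SVP//B3LYP-D3(BJ)/def2-SVP lowers the barrier, counted from the reactant at its lowest located minimum, by 1.5 kcal/mol; both barriers are in electronic energy in the gas phase.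

Two levels remain, each with a basis set of its own. What does M06-2X/6-31G(d) give? Here the single points on those geometries yield a barrier of 35.7 kcal/mol at M06-2X/6-31G(d)//B3LYP-D3(BJ)/def2-SVP in the gas phase, in electronic energy, above the reactant at its lowest located minimum. The step as a whole comes with a 17.0 kcal/mol reaction energy at M06-2X/6-31G(d)//B3LYP-D3(BJ)/def2-SVP in the gas phase, in electronic energy, between the reactant and the product, each at its lowest located minimum. Set against B3LYP-D3(BJ)/def2-SVP, M06-2X/6-31G(d)//B3LYP-D3(BJ)/def2-SVP raises the barrier, counted from the reactant at its lowest located minimum, by 5.2 kcal/mol; both barriers are in electronic energy in the gas phase.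

And what does ωB97M-V/def2-TZVP give on the same geometries? The computed saddle point stands at a barrier of 32.8 kcal/mol at ωB97M-V/def2-TZVP//B3LYP-D3(BJ)/def2-SVP in the gas phase, in electronic energy, above the reactant at its lowest located minimum. For the whole step, the single points on those geometries yield a 13.5 kcal/mol reaction energy at ωB97M-V/def2-TZVP//B3LYP-D3(BJ)/def2-SVP in the gas phase, in electronic energy, between the reactant and the product, each at its lowest located minimum. Set against B3LYP-D3(BJ)/def2-SVP, ωB97M-V/def2-TZVP//B3LYP-D3(BJ)/def2-SVP raises the barrier, counted from the reactant at its lowest located minimum, by 2.3 kcal/mol; both barriers are in electronic energy in the gas phase.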